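`c1ccc(-c2cc[n:7]cc2)cc1.C[C:3](=[O:9])[O:6][OH:8]`

N7, the reacting nitrogen, is a ring atom of a pyridine, flanked by two ring carbons that each carry one hydrogen, and the ring carbon opposite it bears a phenyl group. In the other molecule, O8 carries H8 and is bonded to O6; O6 is bonded to C3, which also bears O9 and a methyl group. As drawn, the step reads `c1ccc(-c2cc[n:7]cc2)cc1.C[C:3](=[O:9])[O:6][OH:8]>>c1ccc(-c2cc[n+:7]([O-:8])cc2)cc1.C[C:3]([OH:9])=[O:6]`. As drawn, from left to right, this step is an oxidation of a pyridine at nitrogen to its N-oxide by a peracid.

The left side holds two neutral molecules: the phenyl-substituted pyridine and peracetic acid, whose chain runs from C3 through O6 to O8, with C3-O9 drawn as a double bond. The right side holds the N-oxide of that pyridine and acetic acid. In the N-oxide, N7 has O8 as its third neighbour and carries a formal positive charge, while O8 is bonded to N7 alone and carries a formal negative charge; the molecule as a whole is neutral. Two bonds are new on the product side, N7-O8 and H8-O9. Two are gone, O8-H8 and O8-O6. O8 passes from O6 to N7, and H8 passes from O8 to O9. At C3, the C3-O9 bond drops to a single bond and O6-C3 rises to a double bond. O9 is the hydroxyl oxygen of the acetic acid, and O6 is its carbonyl oxygen.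

Both levels are run on one set of geometries, from B3LYP-D3(BJ)/def2-SVP; by reaction energy is meant the difference between the separate, relaxed molecules of the two sides; the energies are electronic, in the gas phase. The reaction energy of this step is -26.2 kcal/mol at B3LYP-D3(BJ)/def2-SVP, -21.5 kcal/mol at ωB97M-V/def2-TZVP, a shift of +4.7 kcal/mol. Over 58 counted steps of this class, shifts run from +3.8 kcal/mol to +5.0 kcal/mol in eight cases of ten, with a median of +4.1 kcal/mol; among those counted, this step lies inside that span. As to a further step of the class, the estimate of the reaction energy at ωB97M-V/def2-TZVP is the value at B3LYP-D3(BJ)/def2-SVP plus 4.1 kcal/mol, with a margin of 0.9 kcal/mol, that span's farthest reach from its median; such a margin covers the move from one level to the other and says nothing of the error left at the second. For this step the rule yields -26.2 kcal/mol plus 4.1 kcal/mol, that is -22.1 kcal/mol; the value computed at ωB97M-V/def2-TZVP is -21.5 kcal/mol, a gap of 0.6 kcal/mol, inside the margin.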